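What has to happen to the atoms of this azide, and how far along its path does the saddle point lie?

Take the bonds in `FC(F)(F)O/[CH:2]=[CH:6]/[CH2:7][N:9]=[N+:5]=[N-:4]>>FC(F)(F)O[C@@H:2]([N:4]=[N+:5]=[N-:9])[CH:6]=[CH2:7]`: N4-C2 forms and N9-C7 breaks. The step drawn here, read from left to right, is a [3,3]-sigmatropic shift of an allylic azide (Winstein rearrangement).

Let us go through the reactant atom by atom. C2 is an alkene carbon. It carries one hydrogen and an oxygen, and that oxygen carries a trifluoromethyl group. C6 is the other alkene carbon, with one hydrogen, and it is joined to C7. The double bond C2-C6 is drawn trans, with the oxygen and C7 on opposite sides. C7 is a methylene carbon, and it holds the azide group through N9. The azide runs from N9 through N5 to N4, with N4 at its free end. As drawn, N5 has the formal positive charge and N4 the formal negative charge.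

Now look at the product. N4 is the azide atom bound to carbon here, and that carbon is C2. C2 has four different neighbours: hydrogen, the oxygen with its trifluoromethyl group, N4 and C6. The product is drawn with a defined configuration at C2. C6-C2 drops to a single bond, and C7-C6 rises to a double bond. C7 is now a methylene end with two hydrogens and no nitrogen, and C6 still has its one hydrogen. N9 is the free end of the azide and has the formal negative charge, while N5 still has the formal positive one. N4-N5 and N5-N9 are drawn as double bonds on both sides of the arrow.

It helps to read the reacting atoms as one chain: C2, C6, C7, N9, N5, N4. The new bond N4-C2 joins the two ends of that chain, and the bond that breaks, N9-C7, stands at its middle. So the azide group moves its point of attachment from C7 to C2, and the carbon-carbon double bond moves from C2-C6 to C7-C6. The oxygen stays on C2 with its trifluoromethyl group throughout. Reactant and product are isomers: nothing enters and nothing leaves.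

Counted from the minimum at the reactant end of the path, the energies are electronic, at B3LYP-D3(BJ)/def2-SVP in the gas phase; how far a bond has come is measured by the share made of its change in Wiberg bond order from end to end of the path. This step's barrier is 25.5 kcal/mol and its reaction energy +2.2 kcal/mol. The saddle point in numbers: N4-C2 2.10 Å (bond order 0.35) and N9-C7 2.17 Å (bond order 0.32). There the two forming and breaking bonds have come 52% of their way on the mean; in its class, 47 steps computed alike, the median is 53% and eight of ten lie between 50% and 54%: this step lies inside that span. Up to a reaction energy of +3.7 kcal/mol, their median, these steps make up the less uphill half, with saddle points at a median of 50%; the other half at 54%: in this class the bonds have come less far at the saddle points of the less uphill steps; this step is of the less uphill half. Beside two other classes computed alike, from the most downhill on, each with its median reaction energy and the median of how far the bonds have come at its saddle points: 633 steps of the kind a 1,3-dipolar cycloaddition of a sulfine (a thiocarbonyl oxide) to an alkyne: -56.9 kcal/mol, 30%; 56 steps of the kind a 1,3-dipolar cycloaddition of a nitrile sulfide to a carbonyl group: -23.5 kcal/mol, 32%; this step's own class, 47 steps: +3.7 kcal/mol, 53%. Over the steps of this step's class the bond in N4-C2's place is the further along at the saddle point in 0 of every 100, the one in N9-C7's place in 94; in 6 the two are level or no call can be made; in this step N9-C7 is the further along. A next step of this step's class has 3 points to allow for around the class's median: eight of ten or more of its steps keep within that; less far the less uphill that next step is. At the more reliable ωB97M-V/def2-TZVP the median reaction energy for the 1,3-dipolar cycloaddition of a sulfine to an alkyne would be about -49 kcal/mol in place of -56.9 kcal/mol. At ωB97M-V/def2-TZVP the median reaction energy for the 1,3-dipolar cycloaddition of a nitrile sulfide to a carbonyl group would be about -36 kcal/mol in place of -23.5 kcal/mol.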